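A: One group separates `CO[CH2:6][C:3]1([N+:2](=[O:9])[O-:8])CCCCCC1` from `[CH3:6][C:3]1([N+:2](=[O:9])[O-:8])CCCCCC1`: the group on C3 is methoxymethyl in one and methyl in the other, and everything else in the two molecules is alike.

B: Where does that group stand relative to the reacting atoms? Draw the step.

A: For the methoxymethyl member the step is drawn as `CO[CH2:6][C:3]1([N+:2](=[O:9])[O-:8])CCCCCC1>>CO[CH:6]=[C:3]1CCCCCC1.[N:2](=[O:9])[OH:8]`, and for the methyl member as `C1CCC[C:3]([CH3:6])([N+:2](=[O:9])[O-:8])CC1>>C1CCC[C:3](=[CH2:6])CC1.[N:2](=[O:9])[OH:8]`. In both, H6 passes from C6 to O8: H6-C6 breaks, H6-O8 forms, C3-N2 breaks, and C6-C3 rises to a double bond. The methoxy group is bonded to C6, the carbon that gives up H6, and in the methyl member a hydrogen stands in that place. The change sits directly on an atom that loses a bond.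

B: Two questions, then. What does a methoxy group on C6 do to the barrier? And what differs between the members at the transition state, if anything?

A: Start with the barrier. Throughout, energies are given in electronic energy at ωB97M-V/def2-TZVP//B3LYP-D3(BJ)/def2-SVP in the gas phase and a barrier is counted from the reactant at its lowest located minimum, unless something else is named. In the calculation, going from the methoxymethyl member to the methyl member lowers the barrier in electronic energy above the reactant at its lowest located minimum at ωB97M-V/def2-TZVP//B3LYP-D3(BJ)/def2-SVP in the gas phase by 2.9 kcal/mol, from 46.9 kcal/mol to 44.0 kcal/mol.

B: Now each transition state. The methoxy group stands on C6. The bond to ask about is H6-C6.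

A: The charges are IAO charges and the bond orders are of Wiberg's kind, in the IAO basis, at B3LYP-D3(BJ)/def2-SVP. With that, H6-C6 has covered 51% of the way to its product bond order at the transition state of the methoxymethyl member, and H6-C6 has covered 56% of the way to its product bond order at the transition state of the methyl member.

B: H6 has a partner at the other end, and C3-N2 breaks in the same step. Which bond stands where, member by member?

A: At the transition state of the methoxymethyl member, H6-C6 and H6-O8 are about equally far along. Turning to the carbon-nitrogen bond, at the transition state of the methoxymethyl member, C3-N2 is further along than H6-C6, and C3-N2 is further along than H6-O8 at the transition state of the methoxymethyl member. For the other member, at the transition state of the methyl member, C3-N2 is further along than H6-O8, and C3-N2 is further along than H6-C6 at the transition state of the methyl member.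

B: What do the two share at that point?

A: The two members are about the same in the share of its change in bond order that H6-O8 has made, the share of its change in bond order that C3-N2 has made, the charge on C3, the charge on N2 and the charge on O8, all at the transition state.

B: Then the ends of the step. Where does each member come out?

A: The calculation has it that the reaction energy in electronic energy between the separate, relaxed molecules of the two sides at ωB97M-V/def2-TZVP//B3LYP-D3(BJ)/def2-SVP in the gas phase for the methoxymethyl member, 19.0 kcal/mol, is lower than that for the methyl member, 23.1 kcal/mol.

B: And the barriers at the level of the geometries?

A: Computed there, the barrier in electronic energy above the reactant at its lowest located minimum at B3LYP-D3(BJ)/def2-SVP in the gas phase for the methoxymethyl member, 42.7 kcal/mol, is higher than that for the methyl member, 41.3 kcal/mol.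

B: That leaves the charges on the atoms of the moving hydrogen. Start with H6 itself, then C6, the carbon with the changed group.

A: The moving hydrogen carries a charge of 0.26 e on H6 at the transition state of the methoxymethyl member, next to a charge of 0.28 e on H6 at the transition state of the methyl member. At the carbon itself, the charge on C6 at the transition state of the methoxymethyl member, -0.08 e, is more positive than that at the transition state of the methyl member, -0.44 e.

B: Does the charge on C6 at the transition state go along with the barrier here?

A: In this pair the lower barrier in electronic energy above the reactant at its lowest located minimum at ωB97M-V/def2-TZVP//B3LYP-D3(BJ)/def2-SVP in the gas phase goes with the more negative charge on C6 at the transition state.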